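The methyl member is drawn as `C[Se][C@H]1C[C@:2]2(C)[N:1]=[CH:5][C@H:3]1[N:7]=[N:6]2>>C[Se][C@H]1C[C:2](C)=[N:1][CH:5]=[CH:3]1.[N:7]#[N:6]`, and the methoxycarbonyl member as `COC(=O)[C@@:2]12C[C@H]([Se]C)[C@@H:3]([CH:5]=[N:1]1)[N:7]=[N:6]2>>COC(=O)[C:2]1=[N:1][CH:5]=[CH:3][C@@H]([Se]C)C1.[N:7]#[N:6]`. Each of the two reactions drawn here, read from left to right, is a retro-Diels-Alder loss of dinitrogen from the bridged adduct of an azine and an alkene or allene.

The two structures differ at a single position: C2 bears a methyl group in the methyl member and a methoxycarbonyl group in the methoxycarbonyl member. The rest of the two reactants is the same. Each reactant is a bicyclic molecule whose bridgeheads, C2 and C3, are joined by three bridges of two atoms each. One bridge is the azo unit, with N6 on C2 and N7 on C3. The second is the imine unit, with N1 on C2 and C5 on C3. The third is a saturated two-carbon bridge: a methylene carbon on C2 and, on C3, a carbon bearing a methylselanyl group. Any two bridges and the two bridgeheads make a six-membered ring. In both members two bonds break, C2-N6 and N7-C3, and none forms. N6-N7 rises to a triple bond, C2-N1 and C3-C5 each rise to a double bond, and C5-N1 drops to a single bond. The varied group therefore sits directly on a reacting atom, C2, which loses its bond to N6. The products are dinitrogen and a six-membered ring containing N1, with the varied group still on C2 and the methylselanyl group still on its saturated carbon.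

For either member a barrier is the height above the reactant at its lowest located minimum; all barriers here come from one level, B3LYP-D3(BJ)/def2-SVP, in the gas phase; gaps of 1.0 kcal/mol or less are left uncalled; both kinds of energy are computed on one set of geometries, optimised at B3LYP-D3(BJ)/def2-SVP, with the harmonic frequencies from there; the free energies are for 298.15 K, each molecule taken as an ideal gas at 1 atm. The barriers in electronic energy are 8.1 kcal/mol for the methyl member and 6.7 kcal/mol for the methoxycarbonyl member; between the two lies a gap of 1.4 kcal/mol, the methoxycarbonyl member being the lower. For the methyl member the barrier in free energy is 5.3 kcal/mol, for the methoxycarbonyl member it is 4.2 kcal/mol: the two lie 1.1 kcal/mol apart, and the methoxycarbonyl member has the lower barrier. The methyl member's barrier moves by -2.8 kcal/mol from electronic energy to free energy, the methoxycarbonyl member's by -2.5 kcal/mol; with its sign, as the methoxycarbonyl member's barrier less the methyl member's, the gap reads -1.4 kcal/mol and then -1.1 kcal/mol: a move of 0.3 kcal/mol. Across 416 counted pairs of 385 reactions in this class, the sizes of the moves have these medians: 2.2 kcal/mol for a barrier, 0.1 kcal/mol for a gap; for eight of ten gaps the move is 0.3 kcal/mol or less; of the 71 pairs with a called gap in electronic energy the order is the same in free energy for 44, the other way round for none and too close to call for 27; this pair is among those counted. With a further pair of the class in view, the gap in electronic energy carries over to free energy as it is, within 0.3 kcal/mol in eight cases of ten; the barriers themselves move at least twice as far: 2.2 kcal/mol in the median against 0.1 kcal/mol; how true the harmonic treatment is lies outside these numbers. This pair's own move of the gap, 0.3 kcal/mol, lies within the 0.3 kcal/mol that covers eight cases of ten; and the order stands: the lower barrier is the methoxycarbonyl member's in electronic energy and in free energy.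

How often such an estimate holds was counted on some computed cases of the class; for further cases it may hold less often.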